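Take this step with me, class, and read it as drawn: `CCCc1cc[c:7](-[c:2]2[n:8][o:3][c:4](=O)[o:6]2)s1>>CCCc1cc[c:7]([N:8]=[C:2]=[O:6])s1.O=[C:4]=[O:3]`.

On seeing these structures the forecaster thought of one concerted motion in which the ring would fall apart and the thiophene ring would move from carbon to nitrogen. The step drawn here, read from left to right, is a loss of carbon dioxide from a dioxazolone to an isocyanate (the Lossen type).

What can you read off the drawing yourself? The reactant carries a five-membered ring. Follow it round: C2, N8, O3, C4, O6 and back to C2. C2 also bears C7 of the thiophene ring, and C4 bears a carbonyl oxygen. Which bonds have to change? C7-N8 forms, while C7-C2, N8-O3 and C4-O6 break. C2-O6 rises to a double bond, as does O3-C4. C4 leaves with O3 and its carbonyl oxygen as carbon dioxide, and C2 keeps O6 in the isocyanate.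

Now back to the forecast. The forecaster reasoned that N8-O3 would be the weakest link in the ring. It pictured C7 sliding from C2 toward N8 while that bond stretched. What of the barrier? It reasoned that a thiophene ring should be a good migrating group because its ring electrons should stabilise a bridging arrangement at the transition state. It expected that group to ease the barrier, yet it reasoned that a strong ring would still have to break and that several bonds would have to change at once. And the geometry? The forecaster pictured C7 bridging C2 and N8 and lying somewhat closer to C2. It expected C7-C2 to be stretched and C7-N8 to be still long. The forecaster concluded that the transition state would be central overall. It reasoned that N8-O3 would be largely broken by then, that the migration would be unfinished and that carbon dioxide would not yet be free.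

Let us bring in the calculation now: the level is ωB97M-V/def2-TZVP//B3LYP-D3(BJ)/def2-SVP in the gas phase, the energies are given in free energy (harmonic, 1 M) and a barrier is counted from the reactant at its lowest located minimum, unless something else is named. How far apart do the two sides of the step lie? You are looking at a reaction energy that comes to -47.1 kcal/mol between the separate, relaxed molecules of the two sides, in free energy (harmonic, 1 M) at ωB97M-V/def2-TZVP//B3LYP-D3(BJ)/def2-SVP in the gas phase. And the climb on the way there? It comes out as a barrier of 40.1 kcal/mol above the reactant at its lowest located minimum, in free energy (harmonic, 1 M) at ωB97M-V/def2-TZVP//B3LYP-D3(BJ)/def2-SVP in the gas phase. The blind forecast of 32.0 kcal/mol for the barrier in free energy (harmonic, 1 M) above the reactant at its lowest located minimum at ωB97M-V/def2-TZVP//B3LYP-D3(BJ)/def2-SVP in the gas phase was 8.1 kcal/mol too low.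

What about the two bonds at C7? The new bond has C7-N8 measuring 2.10 Å at the transition state and ends with C7-N8 measuring 1.37 Å at the product end of the path. The blind forecast of 2.05 Å for C7-N8 at the transition state was 0.05 Å too short, which counts as a hit. The bond to C2 starts from C7-C2 measuring 1.44 Å at the reactant end of the path and stands at C7-C2 measuring 1.50 Å at the transition state. The forecast of 1.85 Å for C7-C2 was 0.35 Å too long.

Now turn to the ring bonds. You begin with N8-O3 measuring 1.41 Å at the reactant end of the path and C4-O6 measuring 1.38 Å. The saddle point has N8-O3 measuring 1.95 Å at the transition state and C4-O6 measuring 2.02 Å.

How far has each bond come? For that you need bond orders, and charges are IAO charges and bond orders are Wiberg bond orders in the IAO basis, at B3LYP-D3(BJ)/def2-SVP. C7-N8 has covered 18% of the way to its product bond order at the transition state, and C7-C2 has covered 18% of the way to its product bond order. N8-O3 has covered 66% of the way to its product bond order, and C4-O6 has covered 74% of the way to its product bond order. On average the four forming and breaking bonds stand at 44% of their change in bond order.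

Where, then, does the saddle point lie? The blind forecast that the transition state would be central holds: the saddle point is central.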